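Question: for the rearrangement `[H]/N=[C:6](/C)[O:3][C:2](N=C)=[C:9]=N>>[H]/N=[C:9]([C:2](N=C)=[O:3])\[C:6](C)=N/[H]`, what did a forecast made from the structures alone say about the saddle point and the barrier, and what does the calculation give?

The forecaster thought at once of a shift of the imidoyl carbon from oxygen to carbon. The drawn structures show what has to change. In the reactant `[H]/N=[C:6](/C)[O:3][C:2](N=C)=[C:9]=N` the carbon C6 bears a methyl group and an imine nitrogen and is bonded to O3. O3 is bonded to C2, and C2 carries a double bond to C9, which is itself doubly bonded to a terminal nitrogen. In the product `[H]/N=[C:9]([C:2](N=C)=[O:3])\[C:6](C)=N/[H]` the C6-O3 bond is broken and the new bond C9-C6 is formed. C2-O3 rises to a double bond, and C2-C9 drops to a single bond. The reacting atoms C6, O3, C2 and C9 form a ring of four atoms at the transition state.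

The forecaster pictured a lone pair on the oxygen pushing toward C2 while the carbon-carbon pi bond would deliver C9 onto C6. The forecaster argued that the imine nitrogen on C6 would stabilise the carbon under attack. It reasoned that an in-plane lone pair on the oxygen should keep the cost under that of a purely pericyclic four-centre shift. The forecaster thought that the tight ring and poor overlap at the cumulene carbon would nevertheless keep the barrier from being small. On the position of the transition state, the forecaster reasoned that a release of energy should pull it toward the reactant. It reasoned further that the stretched breaking bond and the long forming bond would offset this, so that a central transition state was to be expected. For the geometry, the forecaster expected a stretched carbon-oxygen bond and a carbon-carbon contact well short of a single bond.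

Now the calculation, geometry before energy. The saddle point shows 1.70 Å for C6-O3 and 2.04 Å for C9-C6 at the transition state. To read the bonding there, note that bond orders are Wiberg bond orders in the IAO basis and charges are IAO charges, at B3LYP-D3(BJ)/def2-SVP on the data set's geometries. The two bonds that form and break appear with a C6-O3 bond order of 0.55 at the transition state and a C9-C6 bond order of 0.38. The other two sides of the ring appear with a C2-C9 bond order of 1.13 and a C2-O3 bond order of 1.29. On how far each has changed: C6-O3 has made 42% of its change in bond order, and C9-C6 has made 40% of its change in bond order. For the pair, on average the two forming and breaking bonds stand at 41% of their change in bond order. The charges across the ring come out as a charge of 0.30 e on C6, a charge of -0.04 e on C9 and a charge of -0.36 e on O3.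

For the energies a convention is needed: barriers are counted from the reactant as the data set optimised it on its own; unless something else is named they are given in electronic energy, in the gas phase, at B3LYP-D3/TZVP. The energies are the RGD1 data set's own, at B3LYP-D3/TZVP; the set assigned the saddle point to this reaction with a trained classifier and reports no path followed from it at a DFT level; bond orders and charges are ours, at B3LYP-D3(BJ)/def2-SVP on the data set's geometries. The data set lists this step in the opposite direction: the side told here as the reactant is the one that it lists as the product, and the barrier told here is counted from the data set's own energies of the saddle point and of that side. For the step as written the calculation gives a 43.4 kcal/mol barrier in electronic energy at B3LYP-D3/TZVP in the gas phase (above the reactant as the data set optimised it on its own). Between the two sides the calculation gives a reaction energy of -20.3 kcal/mol in electronic energy at B3LYP-D3/TZVP in the gas phase (between the molecules of the two sides, each as the data set optimised it on its own). For the way back the calculation gives a 63.7 kcal/mol reverse barrier in electronic energy at B3LYP-D3/TZVP in the gas phase (above the product as the data set optimised it on its own).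

The verdicts, item by item. On the breaking bond: the blind forecast of 1.85 Å for C6-O3 at the transition state is 0.15 Å longer than the calculated value and counts as a hit. On the forming bond: the forecast of 2.05 Å for C9-C6 is 0.01 Å longer than the calculated value and counts as a hit. On the position of the saddle point: the blind forecast that the transition state would be central holds: the transition state is central. On the barrier: the blind forecast of 29.0 kcal/mol for the barrier in electronic energy at B3LYP-D3/TZVP in the gas phase (above the reactant as the data set optimised it on its own) lies 14.4 kcal/mol under the calculated value.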